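The reactant side is a single molecule, a three-carbon chain whose central carbon bears a hydroxyl group and a hydrogen, with a primary amide group at one end and a carboxylic acid group at the other.

`N[C:9](=O)[C@H:7](O)[C:8](O)=[O:2]>>N[C:9](=O)[O:2]/[C:8](O)=[CH:7]/O`

In the drawing the amide carbon leaves the central carbon and ends on the carbonyl oxygen of the acid group, which gives a carbamate of an enetriol. C7-C9 breaks and C9-O2 forms.

The Wiberg bond orders (IAO basis, at B3LYP-D3(BJ)/def2-SVP) of the bonds that change, each at the reactant end of the path, at the transition state and at the product end: C9-O2 0.01, 0.40, 1.02; C7-C9 0.90, 0.28, 0.02; C7-C8 0.93, 1.30, 1.72; C8-O2 1.73, 1.27, 0.93.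

C7-C9 is the bond from the hydroxyl-bearing carbon to the amide carbon, and C9-O2 joins that amide carbon to the acid's carbonyl oxygen; at the transition state C7-C9, which breaks, has gone through 70% of its change in bond order, the most among the bonds that form or break, and C9-O2, which forms, through 39%, the least.

Over the bonds that form or break (C9-O2 and C7-C9), and not over those that only change their order, the synchronicity at the transition state comes to 0.71; at 1 all of them would have gone through the same share of their change in bond order.

Again reactant end, transition state, product end of the path: the labelled atoms' IAO charges, at B3LYP-D3(BJ)/def2-SVP, in e: C9 0.42, 0.52, 0.59; C7 0.01, -0.10, 0.00; C8 0.51, 0.44, 0.27; O2 -0.48, -0.49, -0.34.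

C7 is the central carbon, which carries the hydroxyl group and sits between the amide group and the acid group; on the way to the transition state C7 has become more negative by 0.11 e: the largest such shift among the labelled atoms.

C9 is the carbonyl carbon of the amide group, bonded to the amino nitrogen and to its own oxygen throughout; on the way to the transition state C9 has become more positive by 0.10 e: the largest such shift among the labelled atoms.

Added up over the changing bonds that end at one atom, the Wiberg orders at the reactant end of the path, at the transition state and at the product end come to: C7 (C7-C9 and C7-C8): 1.83, 1.58, 1.74, lowest at the transition state; C9 (C9-O2 and C7-C9): 0.91, 0.68, 1.04, lowest at the transition state.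

The reacting atoms C9, C7, C8 and O2 form a ring of four atoms at the transition state, and for the passage of the amide group from carbon to oxygen the calculation finds a 76.4 kcal/mol barrier in electronic energy above the minimum at the reactant end of the path at ωB97M-V/def2-TZVP//B3LYP-D3(BJ)/def2-SVP in the gas phase.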